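In `C[c:10]1[n:1][n:11][cH:3][n:4][n:9]1.O=[N+]([O-])[CH:7]=[CH2:6]>>C[C@@:10]12[N:1]=[N:11][C@@H:3]([N:4]=[N:9]1)[C@H:7]([N+](=O)[O-])[CH2:6]2`, the six-membered ring carries the methyl group on C10 and a hydrogen on C3, and these two carbons stand opposite each other, each flanked by two of the four ring nitrogens. The nitro group sits on C7 of the partner, and C6 is a methylene end. Two bonds form, C10-C6 and C3-C7: the methylene end joins the carbon with the methyl group, and the carbon with the nitro group joins the carbon with the hydrogen. C6-C7 drops to a single bond. C10-N1, C10-N9, N11-C3 and N4-C3 each drop to a single bond, and N1-N11 and N9-N4 each rise to a double bond. All four nitrogens remain in the product as drawn.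

The step drawn here, read from left to right, is a Diels-Alder reaction of an azine with an alkene.

What does it cost to reach the saddle point between these two ends? Which kind of energy is quoted, and from which zero is it counted?

Barriers are counted from the separated molecules; unless something else is named they are given in electronic energy, in the gas phase, at ωB97M-V/def2-TZVP//B3LYP-D3(BJ)/def2-SVP. Taken as the bare electronic energy, the saddle point has a 15.6 kcal/mol barrier in electronic energy above the separated molecules at ωB97M-V/def2-TZVP//B3LYP-D3(BJ)/def2-SVP in the gas phase. The next kind of energy brings a 17.5 kcal/mol barrier in electronic energy with zero-point energy above the separated molecules at ωB97M-V/def2-TZVP//B3LYP-D3(BJ)/def2-SVP in the gas phase. Enthalpy comes with a 16.4 kcal/mol barrier in enthalpy above the separated molecules at ωB97M-V/def2-TZVP//B3LYP-D3(BJ)/def2-SVP in the gas phase. The calculation then arrives at a 32.3 kcal/mol barrier in free energy (harmonic, 1 atm) above the separated molecules at ωB97M-V/def2-TZVP//B3LYP-D3(BJ)/def2-SVP in the gas phase. The treatment of the low modes yields a 31.9 kcal/mol barrier in free energy (low modes after Grimme, 1 atm) above the separated molecules at ωB97M-V/def2-TZVP//B3LYP-D3(BJ)/def2-SVP in the gas phase.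

The standard state of a free energy names the reference at which each species is counted, and for dissolved species that reference is a fixed concentration. On this reference the saddle point has a 30.5 kcal/mol barrier in free energy (harmonic, 1 M) above the separated molecules at ωB97M-V/def2-TZVP//B3LYP-D3(BJ)/def2-SVP in the gas phase. With the low modes treated as before, the figure is a 30.0 kcal/mol barrier in free energy (low modes after Grimme, 1 M) above the separated molecules at ωB97M-V/def2-TZVP//B3LYP-D3(BJ)/def2-SVP in the gas phase.

The two partners also form a complex at the reactant end of the path, and this minimum offers a second zero. From it the computed path shows a 19.3 kcal/mol barrier in electronic energy above the complex of the two partners at ωB97M-V/def2-TZVP//B3LYP-D3(BJ)/def2-SVP in the gas phase. The free energy from this zero stands as a 25.3 kcal/mol barrier in free energy (harmonic, 1 M) above the complex of the two partners at ωB97M-V/def2-TZVP//B3LYP-D3(BJ)/def2-SVP in the gas phase.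

How far apart do the two zeros lie at the level of the geometries?

Counted from the complex of the two partners the barrier in electronic energy at B3LYP-D3(BJ)/def2-SVP in the gas phase is 5.2 kcal/mol higher than counted from the separated molecules. Keep basis-set superposition in mind: with a double-zeta basis, partners that sit close use each other's basis functions, so the complex and the saddle point both come out a few kcal/mol too low relative to the separated molecules.

Where does the step lead? The step has a reaction energy in electronic energy between the minima at the two ends of the path at ωB97M-V/def2-TZVP//B3LYP-D3(BJ)/def2-SVP in the gas phase that comes to -20.5 kcal/mol. It also has a reaction energy in electronic energy between the minima at the two ends of the path at B3LYP-D3(BJ)/def2-SVP in the gas phase that comes to -15.9 kcal/mol.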